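Look at the reactant `O=[N+]([O-])[C@H:3]([CH2:2][CH:9]=[CH2:7])[CH:8]=[CH2:5]` with me before you think of any energy. Which groups sit on the reacting atoms? C3 carries the nitro group, a vinyl group made of C8 and C5, and the methylene C2, which leads on to C9 and C7. Now follow the bonds to the product `O=[N+]([O-])/[CH:3]=[CH:8]\[CH2:5][CH2:7][CH:9]=[CH2:2]`. C2-C3 breaks and C7-C5 forms. C3-C8 rises to a double bond, and C9-C2 rises to a double bond. C8-C5 drops to a single bond, and C7-C9 drops to a single bond. At the transition state the reacting atoms form a ring of six atoms in a boat shape.

What would you guess from that alone? The forecaster reasoned that a boat should cost more than a chair for the bare diene. It reasoned that the nitro group on C3 should steady the character developing there as the bond loosens, and that the boat might take back part of that gain. For the reaction energy, the forecaster expected a gain from the new double bond being conjugated with the nitro group and carrying one more substituent. It thought the cis geometry would offset part of this, so the step should release energy overall.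

First the convention: unless something else is named, an energy here is an electronic energy at ωB97M-V/def2-TZVP on geometries from B3LYP-D3(BJ)/def2-SVP in the gas phase, and a barrier is counted from the reactant at its lowest located minimum. For this saddle point the calculation finds a 46.9 kcal/mol barrier in electronic energy above the reactant at its lowest located minimum at ωB97M-V/def2-TZVP//B3LYP-D3(BJ)/def2-SVP in the gas phase. On the height of the climb, the blind forecast of 36.0 kcal/mol for the barrier in electronic energy above the reactant at its lowest located minimum at ωB97M-V/def2-TZVP//B3LYP-D3(BJ)/def2-SVP in the gas phase lies 10.9 kcal/mol under the calculated value. The blind forecast of -5.0 kcal/mol for the reaction energy in electronic energy between the separate, relaxed molecules of the two sides at ωB97M-V/def2-TZVP//B3LYP-D3(BJ)/def2-SVP in the gas phase lies 7.8 kcal/mol under the calculated value.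

Now change the kind of energy, one step at a time. With the vibrations at rest included, going from electronic energy to electronic energy with zero-point energy at B3LYP-D3(BJ)/def2-SVP in the gas phase moves the barrier, counted from the reactant at its lowest located minimum, by 0.9 kcal/mol, which counts as about the same. Next, going from electronic energy to enthalpy at B3LYP-D3(BJ)/def2-SVP in the gas phase lowers the barrier, counted from the reactant at its lowest located minimum, by 1.6 kcal/mol. What is the free energy of activation? It is the difference in free energy between the transition state and the starting point, with thermal and entropic terms included. Here going from electronic energy to free energy (harmonic, 1 atm) at B3LYP-D3(BJ)/def2-SVP in the gas phase moves the barrier, counted from the reactant at its lowest located minimum, by 0.6 kcal/mol, which counts as about the same. With the other treatment of the low modes and the other standard state you get a 46.9 kcal/mol barrier in free energy (low modes after Grimme, 1 M) above the reactant at its lowest located minimum at ωB97M-V/def2-TZVP//B3LYP-D3(BJ)/def2-SVP in the gas phase.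

And from where do you count? Starting the count elsewhere yields a 43.2 kcal/mol barrier in electronic energy above the minimum at the reactant end of the path at ωB97M-V/def2-TZVP//B3LYP-D3(BJ)/def2-SVP in the gas phase.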